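`N[C:2](O)=[O:9].O[C:5]1([OH:8])C[CH2:7]1`

Six atoms make up the ring in which the bonds change at the saddle point: C2, O9, H8, O8, C5 and C7. To see how they come to stand in a ring, look at the two starting molecules. One is `N[C:2](O)=[O:9]`, with a carbonyl carbon C2 that carries an amino group, a hydroxyl group and the doubly bonded O9. The other is `O[C:5]1([OH:8])C[CH2:7]1`, a ring of three carbons in which C5 bears two hydroxyl groups and C7 is one of the two methylene carbons next to it.

The product is `N[C:2](O)([OH:9])[CH2:7]C[C:5](O)=[O:8]`, an open chain. Reading from one side to the other, two bonds form and two break. C2-C7 forms, which ties the methylene carbon to the former carbonyl carbon. C7-C5 breaks, and the small ring opens. O8-H8 breaks and O9-H8 forms, so the hydrogen passes from one oxygen to the other. C5-O8 rises to a double bond, leaving an acid group at C5. C2-O9 drops to a single bond, leaving C2 with two hydroxyl groups, the amino group and the new carbon chain.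

All of this is drawn as a single step between two neutral molecules. How high is the barrier for it? And how much does the answer depend on the level that is asked?

A word on conventions comes before any energy: unless something else is named, an energy here is an electronic energy at B3LYP-D3(BJ)/def2-SVP in the gas phase, and a barrier is counted from the separated molecules. The saddle point and the minima were optimised at that level, and every other level is a single point on those structures. For the whole set, with the saddle point and the minima on both sides kept as optimised at B3LYP-D3(BJ)/def2-SVP, the barrier in electronic energy above the separated molecules in the gas phase comes to 35.1 kcal/mol at B3LYP-D3(BJ)/def2-SVP, 41.1 kcal/mol at B3LYP/def2-SVP, 46.2 kcal/mol at M06-2X/def2-TZVP and 44.6 kcal/mol at ωB97M-V/def2-TZVP.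

Start with the same recipe stripped of its dispersion correction. As the calculation has it, at B3LYP-D3(BJ)/def2-SVP, in electronic energy, the D3(BJ) dispersion term lowers the barrier, counted from the separated molecules, by 6.0 kcal/mol.

Next come the two levels that use the triple-zeta basis set. For one of them, set against B3LYP-D3(BJ)/def2-SVP, M06-2X/def2-TZVP//B3LYP-D3(BJ)/def2-SVP raises the barrier, counted from the separated molecules, by 11.1 kcal/mol, both in electronic energy in the gas phase. For the other, set against B3LYP-D3(BJ)/def2-SVP, ωB97M-V/def2-TZVP//B3LYP-D3(BJ)/def2-SVP raises the barrier, counted from the separated molecules, by 9.5 kcal/mol, both in electronic energy in the gas phase.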